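The bonds at stake in `CO[B:4](OC)[CH2:2]/[CH:6]=[CH:3]/Oc1ccccc1>>CO[B:4](OC)[C@@H:3](Oc1ccccc1)[CH:6]=[CH2:2]` are B4-C3, to be made, and B4-C2, to be broken. The step drawn here, read from left to right, is a 1,3-borotropic shift of an allylboron compound.

The reactant `CO[B:4]([CH2:2]/[CH:6]=[CH:3]/Oc1ccccc1)OC` is built on a chain of three carbons, C2, C6 and C3, with boron at one end and a phenoxy group at the other. B4 carries two methoxy groups, each bonded to boron through its oxygen, and its third bond runs to C2, a methylene carbon. C2 is joined to C6 by a single bond, and C6 to C3 by a double bond. C6 and C3 each bear one hydrogen, and C3 also bears the oxygen of the phenoxy group. The double bond is drawn trans, with C2 and the phenoxy oxygen on opposite sides of it.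

Four bonds change, all of them in the chain or in its link to boron. B4-C3 forms and B4-C2 breaks, so boron passes from one end of the chain to the other. C2-C6 rises to a double bond, and C6-C3 drops to a single bond. One molecule enters and one leaves, with the same atoms, and the methoxy groups and the phenoxy group stay where they were attached. New in the product `[CH2:2]=[CH:6][C@H:3](Oc1ccccc1)[B:4](OC)OC` are the bond from boron to C3 and a terminal double bond, with C2 now a methylene end. C3 now bears boron, the phenoxy oxygen, hydrogen and C6, which makes it a stereocentre, drawn as a single configuration.

Both barriers are electronic energies in the gas phase, counted from the reactant at its lowest located minimum, on geometries from B3LYP-D3(BJ)/def2-SVP. This step's barrier is 42.2 kcal/mol at B3LYP-D3(BJ)/def2-SVP and 41.6 kcal/mol at ωB97M-V/def2-TZVP: it moves by -0.6 kcal/mol. Over 49 steps of the class, computed alike, that change has a median of -1.6 kcal/mol; its middle eight tenths run from -2.9 kcal/mol to -0.7 kcal/mol: this step lies over the upper end of that span. The barrier at B3LYP-D3(BJ)/def2-SVP with the class's median added came within 1.3 kcal/mol of the barrier at ωB97M-V/def2-TZVP in eight of ten or more of these steps: allow for as much on a next step of the class. For this step too the sum came within the allowance: 40.6 kcal/mol, 1.0 kcal/mol from its barrier at ωB97M-V/def2-TZVP; that allowance is the span's longer side: a step can lie beyond the nearer end of the span and within the allowance; with nothing added the two barriers lie 0.6 kcal/mol apart; this step is itself among the 49 steps counted.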